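Which groups sit at the reacting atoms? In `CCOC(=O)c1ccc(/[C:6]([N:1]=[N+:2]=[N-:5])=[N:3]\C)cc1>>CCOC(=O)c1ccc(-[c:6]2[n:1][n:2][n:5][n:3]2C)cc1`, C6 carries a benzene ring with an ethyl ester group para to it, and N3 carries a methyl group.

As drawn, from left to right, this step is an azide-tetrazole ring closure.

What is each molecule? The molecule on the left, `CCOC(=O)c1ccc(/[C:6]([N:1]=[N+:2]=[N-:5])=[N:3]\C)cc1`, has no ring at the reacting atoms: C6 is doubly bonded to N3 and singly bonded to N1, the nitrogen of the azide group that is bound to carbon. N5 is the terminal nitrogen of that azide group. The molecule on the right, `CCOC(=O)c1ccc(-c2nnnn2C)cc1`, is a tetrazole, a five-membered ring of four nitrogen atoms and one carbon atom, joined to the benzene ring at its carbon.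

Which bond is new on the right? N3-N5 forms, between the nitrogen that bears the methyl group and the terminal nitrogen of the azide group. This one bond closes the ring through C6, N1, N2, N5 and N3.

Which bonds are gone? As drawn, no pair of bonded atoms on the left comes apart on the right. With the new ring written in alternating single and double bonds, N3-C6 and N1-N2 drop to single bonds and C6-N1 rises to a double bond.

What happens to the formal charges? The left side draws a plus charge on N2 and a minus charge on N5, and the right side draws no formal charge.

Energies, geometries and harmonic frequencies alike come from B3LYP-D3(BJ)/def2-SVP, gas phase; throughout this class one molecule becomes another; a reaction energy here is the product side's energy less the reactant side's, taken between the reactant and the product, each at its lowest located minimum; each species counts as an ideal gas at 1 atm, 298.15 K.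

The correction of this step is +2.6 kcal/mol: its reaction energy is -18.1 kcal/mol in electronic energy and -15.5 kcal/mol in free energy.

The entropy term alone comes to +1.6 kcal/mol: as many molecules leave as entered, and what changes is mostly vibration; the remaining +1.0 kcal/mol of the correction comes from zero-point energy and thermal enthalpy.

Over all 14,077 computed steps in which one molecule becomes another, whatever their class, none larger than 26 non-hydrogen atoms, 0.0 kcal/mol is the median correction, and from -1.7 kcal/mol to +2.8 kcal/mol lie four in five; a step of an unknown class can go by its electronic reaction energy alone, give or take 2.8 kcal/mol.

Among 401 counted steps of this class the median correction is +2.2 kcal/mol; +1.9 kcal/mol to +2.7 kcal/mol holds four in five; the step told here stands inside that range.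

The finer rule puts the reaction energy in free energy of a further step of the class at its electronic reaction energy plus 2.2 kcal/mol, margin 0.5 kcal/mol, that range's farthest reach from its median; both margins are on the correction between the two kinds of energy, neither on the level's own error.

On this step the coarser rule adds nothing: -18.1 kcal/mol against -15.5 kcal/mol computed, 2.6 kcal/mol apart, inside the coarser rule's margin of 2.8 kcal/mol.

With the class's median instead, -18.1 kcal/mol plus 2.2 kcal/mol makes -15.9 kcal/mol, 0.4 kcal/mol away from the computed -15.5 kcal/mol, inside the class's margin of 0.5 kcal/mol; on this step the class's rule is the closer of the two.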